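`C[c:4]1[n:2][cH:10][cH:5][n:11][n:9]1.C[C:1](C)=[CH2:3]`

What does exchanging one methyl group on C1 of the alkene for a trifluoromethyl group do to the barrier and the transition state of its cycloaddition to `C[c:4]1[n:2][cH:10][cH:5][n:11][n:9]1`?

The ring of `C[c:4]1[n:2][cH:10][cH:5][n:11][n:9]1` holds three nitrogens. C4 stands between N2 and N9 and carries a methyl group, while C5 stands between C10 and N11 and carries a hydrogen. C3 of the alkene is a methylene end in both members. C1 carries two methyl groups in `[CH2:3]=[C:1](C)C`, and one methyl and one trifluoromethyl group in `[CH2:3]=[C:1](C)C(F)(F)F`. The bonds C4-C1 and C5-C3 form. The changed group therefore stands directly on an atom that gains a bond, and C3 lies one atom further off.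

The forecaster pictured the ring as the electron-poor diene and the alkene as the electron-rich dienophile. It reasoned that the barrier would depend on how readily the alkene donated into the ring. The forecaster expected the trifluoromethyl group to pull density out of the double bond and weaken that donation. It reasoned that the group would also need more room as C1 approached C4 with its methyl group. The forecaster expected both effects to point the same way, and it expected the methyl member to have the clearly lower barrier. The forecaster guessed a figure for the gap as well.

The level is ωB97M-V/def2-TZVP//B3LYP-D3(BJ)/def2-SVP in the gas phase and the energies are given in electronic energy, unless something else is named; a barrier is counted from the separated molecules. As to the order of the two members, the blind forecast that the methyl member would have the lower barrier holds: the barrier in electronic energy above the separated molecules at ωB97M-V/def2-TZVP//B3LYP-D3(BJ)/def2-SVP in the gas phase for the trifluoromethyl member, 24.4 kcal/mol, is higher than that for the methyl member, 23.1 kcal/mol. The blind forecast of 4.0 kcal/mol for the gap by which the methyl member would lie below the other, both barriers taken in electronic energy above the separated molecules at ωB97M-V/def2-TZVP//B3LYP-D3(BJ)/def2-SVP in the gas phase, came out 2.7 kcal/mol too large. Read from the methyl member to the trifluoromethyl member, the barrier in electronic energy above the separated molecules at ωB97M-V/def2-TZVP//B3LYP-D3(BJ)/def2-SVP in the gas phase of the trifluoromethyl member lies 1.3 kcal/mol above that of the methyl member.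

The transition states come next. By bond order is meant the Wiberg bond order in the IAO basis, by charge the IAO charge, at B3LYP-D3(BJ)/def2-SVP. The transition state is central in both members. The changed group stands on C1, and the charge there is the place to begin: the charge on C1 at the transition state of the methyl member, 0.05 e, is more positive than that at the transition state of the trifluoromethyl member, -0.05 e. The ring atom that bonds to C1 comes next, with a charge of 0.19 e on C4 at the transition state of the methyl member beside a charge of 0.21 e on C4 at the transition state of the trifluoromethyl member. Across the remaining reacting framework, the two members are about the same in the mean share of their change in bond order that the two forming bonds have made, the charge on C5, the charge on C3 and the synchronicity, all at the transition state.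

The step ends at `CC1(C)C[C@@H]2C=N[C@@]1(C)N=N2` and `C[C@@]12N=C[C@@H](C[C@@]1(C)C(F)(F)F)N=N2`, and for these two products the reaction energy in electronic energy between the separate, relaxed molecules of the two sides at ωB97M-V/def2-TZVP//B3LYP-D3(BJ)/def2-SVP in the gas phase for the methyl member, -15.6 kcal/mol, and that for the trifluoromethyl member, -14.7 kcal/mol, are about the same. The geometry step of the calculation has its own pair of barriers: the barrier in electronic energy above the separated molecules at B3LYP-D3(BJ)/def2-SVP in the gas phase for the methyl member, 18.7 kcal/mol, and that for the trifluoromethyl member, 19.4 kcal/mol, are about the same.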